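What sits on the reacting atoms in `COC(=O)C[N-:4]/[N+:7](C)=[N:6]/C.CC(=O)[C:1]#[CH:8]>>COC(=O)C[N:4]1[N:7](C)[N:6](C)[CH:8]=[C:1]1C(C)=O`? N4 carries a methylene group that leads on to the ester group. N6 and N7 each carry a methyl group. C1 carries the acetyl group, and C8, the end of the alkyne, carries hydrogen. Partner A is `C/[N:6]=[N+:7](\C)[N-:4]CC(=O)OC`, which bears N4, N6 and N7, and partner B is `[CH:8]#[C:1]C(C)=O`, which bears C1 and C8. The step drawn here, read from left to right, is a 1,3-dipolar cycloaddition of an azimine to an alkyne.

Which bonds have to change? Two bonds form, N6-C8 and N4-C1, and the drawn product holds a ring of five atoms. N6-N7 drops to a single bond in that ring, and C8-C1 goes from triple to double.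

What could one foretell from the drawing alone? The forecaster reasoned that the acetyl group on C1 and the ester-bearing neighbour on N4 would hold N4-C1 back. It argued that the unsubstituted C8 should be the electrophilic end of partner B. It expected N6-C8 to be further along than N4-C1 at the transition state. The forecaster guessed a length for each of these two bonds. It reasoned that partner A should be a reactive dipole with a small gap to partner B. It expected the ordering of two molecules into one cyclic transition state to add to the barrier in free energy. The forecaster guessed a figure for that barrier.

Three questions stand open: how long each new bond is at the transition state, which of the two has come further, and how high the barrier is.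

Start with the distances. The optimised saddle point has N6-C8 at 1.88 Å and N4-C1 at 2.64 Å at the transition state. The forecast of 2.15 Å for N6-C8 was 0.27 Å too long. The forecast of 2.35 Å for N4-C1 was 0.29 Å too short.

Does a distance alone tell how far a bond has come? A second measure is wanted. By bond order is meant the Wiberg bond order in the IAO basis, by charge the IAO charge, at B3LYP-D3(BJ)/def2-SVP. The calculation has a bond order of 0.47 for N6-C8 at the transition state and a bond order of 0.14 for N4-C1. N6-C8 stands at 40% of its change in bond order, and N4-C1 stands at 13% of its change in bond order. The blind forecast that N6-C8 would be further along than N4-C1 at the transition state holds: N6-C8 is further along than N4-C1 at the transition state.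

And the bonds of the old framework, what has become of them? The same structure shows a bond order of 1.24 for N6-N7 at the transition state, a bond order of 2.38 for C8-C1 and a bond order of 1.44 for N7-N4. Where on the path does this point lie? The two forming bonds have made 27% of their change in bond order on average, and the transition state is early.

Which partner gives electrons to which? One place to look is the frontier orbitals, where the gap from the HOMO of partner A to the LUMO of partner B at B3LYP-D3(BJ)/def2-SVP, 4.1 eV, is smaller than the gap from the HOMO of partner B to the LUMO of partner A at B3LYP-D3(BJ)/def2-SVP, 6.6 eV. Another is the charge itself: partner A has given up 0.24 e of charge at the transition state, and partner B has taken up 0.24 e of charge at the transition state.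

How high is the barrier, then? The level is ωB97M-V/def2-TZVP//B3LYP-D3(BJ)/def2-SVP in the gas phase and the energies are given in free energy (low modes after Grimme, 1 M), unless something else is named; a barrier is counted from the separated molecules. The calculation arrives at a barrier in free energy (low modes after Grimme, 1 M) above the separated molecules at ωB97M-V/def2-TZVP//B3LYP-D3(BJ)/def2-SVP in the gas phase that comes to 23.7 kcal/mol. The blind forecast of 22.0 kcal/mol for the barrier in free energy (low modes after Grimme, 1 M) above the separated molecules at ωB97M-V/def2-TZVP//B3LYP-D3(BJ)/def2-SVP in the gas phase was 1.7 kcal/mol too low, which counts as a hit.

What does it cost to bend each partner into shape, and what comes back from their contact? The 10.9 kcal/mol of electronic energy to distort partner A, the 10.0 kcal/mol of electronic energy to distort partner B and the electronic interaction energy of -16.7 kcal/mol between them add up to the barrier of 4.2 kcal/mol in electronic energy above the separated molecules at B3LYP-D3(BJ)/def2-SVP in the gas phase.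

Where does the step end? The path closes with a reaction energy of -44.0 kcal/mol in free energy (low modes after Grimme, 1 M) between the separate, relaxed molecules of the two sides at ωB97M-V/def2-TZVP//B3LYP-D3(BJ)/def2-SVP in the gas phase.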